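Look at the drawing with me: `C[C:6]1=[CH:8][CH:9]=[CH:4]C1.FC[CH:7]=[O:1]>>C[C@@:6]12C[C@@H:4]([CH:9]=[CH:8]1)[O:1][C@H:7]2CF`. What sits on the reacting atoms? You find a methyl group on C6, while C8, C9 and C4 each carry one hydrogen. On the other partner, `[O:1]=[CH:7]CF`, the carbon C7 bears a hydrogen and a fluoromethyl arm, and O1 is bonded to C7 alone. Two bonds form: C6-C7 and C4-O1. C7-O1 drops to a single bond, C6-C8 and C9-C4 drop to single bonds, and C8-C9 rises to a double bond.

Now swap one group. The second member has a phenyl group on C6 in place of the methyl group: `c1ccc([C:6]2=[CH:8][CH:9]=[CH:4]C2)cc1.FC[CH:7]=[O:1]>>FC[C@@H:7]1[C@@:6]2(c3ccccc3)C[C@H:4]([CH:9]=[CH:8]2)[O:1]1`. The change therefore sits directly on an atom that gains a bond, and everything else in the drawing stays the same.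

What would you expect from that? The forecaster reasoned that a methyl group on C6 would be small and would cost little as the new bond formed. The forecaster thought that a phenyl group would lie conjugated with the diene in the reactant. It argued that this conjugation would have to be partly given up as C6 pyramidalized. It pictured the phenyl ring twisting to make room for the incoming carbonyl carbon. The forecaster expected the methyl member to have the lower barrier, and it guessed a figure for the gap.

A word on the energies first: unless something else is named, barriers are counted from the separated molecules and given in electronic energy, in the gas phase, at ωB97M-V/def2-TZVP//B3LYP-D3(BJ)/def2-SVP. The blind forecast that the methyl member would have the lower barrier holds: the barrier in electronic energy above the separated molecules at ωB97M-V/def2-TZVP//B3LYP-D3(BJ)/def2-SVP in the gas phase for the phenyl member, 17.7 kcal/mol, is higher than that for the methyl member, 16.5 kcal/mol. Concerning the margin, the blind forecast of 2.0 kcal/mol for the gap by which the methyl member would lie below the other, both barriers taken in electronic energy above the separated molecules at ωB97M-V/def2-TZVP//B3LYP-D3(BJ)/def2-SVP in the gas phase, came out 0.8 kcal/mol too large, which counts as a hit. Set side by side, the barrier in electronic energy above the separated molecules at ωB97M-V/def2-TZVP//B3LYP-D3(BJ)/def2-SVP in the gas phase of the phenyl member lies 1.2 kcal/mol above that of the methyl member.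

Now walk to the saddle point of each member. In both, the reacting atoms form a ring of six atoms, on an endo path. The changed group sits on C6, and you ask about C6-C7 next. How long is it in the two optimised structures? In the calculation, C6-C7 at the transition state of the methyl member, 1.99 Å, is shorter than that bond at the transition state of the phenyl member, 2.03 Å. You need one convention for the progress of a bond: bond orders are Wiberg bond orders in the IAO basis, at B3LYP-D3(BJ)/def2-SVP. Measured this way, the share of its change in bond order that C6-C7 has made at the transition state of the methyl member, 52%, and that at the transition state of the phenyl member, 51%, are about the same.

Now cross to the oxygen end of the ring, where C4-O1 forms. The optimised structures show that C4-O1 at the transition state of the methyl member, 2.05 Å, is longer than that bond at the transition state of the phenyl member, 1.94 Å. Turning to bond order, the share of its change in bond order that C4-O1 has made at the transition state of the methyl member, 38%, is smaller than that at the transition state of the phenyl member, 45%.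

Where along the path does each saddle point stand? The transition state is central in both members. And where does the step end? At the product end, the reaction energy in electronic energy between the separate, relaxed molecules of the two sides at ωB97M-V/def2-TZVP//B3LYP-D3(BJ)/def2-SVP in the gas phase for the phenyl member, -11.4 kcal/mol, is higher than that for the methyl member, -14.7 kcal/mol.

Does the C4-O1 distance at the transition state go along with the barrier in this pair?

In this pair the lower barrier in electronic energy above the separated molecules at ωB97M-V/def2-TZVP//B3LYP-D3(BJ)/def2-SVP in the gas phase goes with the longer C4-O1 distance at the transition state.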